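`C[C:4](C)=[S+:2][O-:9].C[C:1]#[C:8]c1ccco1`

Two methyl groups sit on C4 of the sulfine, and its sulfur S2 carries the oxygen O9. On the alkyne, C1 bears a methyl group and C8 bears a furan ring. The reaction as drawn is `C[C:4](C)=[S+:2][O-:9].C[C:1]#[C:8]c1ccco1>>C[C:4]1(C)[S:2][O:9][C:8](c2ccco2)=[C:1]1C`.

The step drawn here, read from left to right, is a 1,3-dipolar cycloaddition of a sulfine (a thiocarbonyl oxide) to an alkyne.

Which bonds change? C4-C1 and O9-C8 form, and a ring of five atoms closes through C4, S2, O9, C8 and C1. C4-S2 drops to a single bond. C1-C8 is drawn as a triple bond on the left and as a double bond on the right.

How high should the barrier be? The forecaster reasoned that sulfines are sluggish dipoles and that the alkyne is only modestly activated. It expected the two methyl groups on C4 to get in the way of the new bond. The forecaster argued that bending the alkyne costs energy as well. It expected a barrier clearly above those of fast dipoles.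

And how much energy should the step release? The forecaster reasoned that two strong new single bonds replace a weak carbon-sulfur pi bond and an alkyne pi bond. It thought the conjugation of the product with the furan would add to that gain. It thought the five-membered ring with its sulfur-oxygen link and its quaternary centre would offset part of it. The whole step should run strongly downhill.

What is the barrier, then? The level is ωB97M-V/def2-TZVP//B3LYP-D3(BJ)/def2-SVP in the gas phase and the energies are given in electronic energy, unless something else is named; a barrier is counted from the separated molecules. The calculation finds a barrier of 25.1 kcal/mol in electronic energy above the separated molecules at ωB97M-V/def2-TZVP//B3LYP-D3(BJ)/def2-SVP in the gas phase. The blind forecast of 23.0 kcal/mol for the barrier in electronic energy above the separated molecules at ωB97M-V/def2-TZVP//B3LYP-D3(BJ)/def2-SVP in the gas phase lies 2.1 kcal/mol under the calculated value.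

What becomes of that barrier in the other kinds of energy? Zero-point energy is the vibrational energy that a molecule keeps even in its lowest vibrational state. With it the count comes to a barrier of 26.3 kcal/mol in electronic energy with zero-point energy above the separated molecules at ωB97M-V/def2-TZVP//B3LYP-D3(BJ)/def2-SVP in the gas phase. The next kind is enthalpy, with a barrier of 25.6 kcal/mol in enthalpy above the separated molecules at ωB97M-V/def2-TZVP//B3LYP-D3(BJ)/def2-SVP in the gas phase. Free energy brings a barrier of 40.3 kcal/mol in free energy (harmonic, 1 atm) above the separated molecules at ωB97M-V/def2-TZVP//B3LYP-D3(BJ)/def2-SVP in the gas phase. The treatment of the low modes after Grimme gives a barrier of 40.6 kcal/mol in free energy (low modes after Grimme, 1 atm) above the separated molecules at ωB97M-V/def2-TZVP//B3LYP-D3(BJ)/def2-SVP in the gas phase. Changing the standard state gives a barrier of 38.4 kcal/mol in free energy (harmonic, 1 M) above the separated molecules at ωB97M-V/def2-TZVP//B3LYP-D3(BJ)/def2-SVP in the gas phase and a barrier of 38.7 kcal/mol in free energy (low modes after Grimme, 1 M) above the separated molecules at ωB97M-V/def2-TZVP//B3LYP-D3(BJ)/def2-SVP in the gas phase.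

From where is the barrier counted? So far the zero has been the separated molecules. The two partners also form a complex at the reactant end of the path. From that complex comes a barrier of 31.1 kcal/mol in electronic energy above the complex of the two partners at ωB97M-V/def2-TZVP//B3LYP-D3(BJ)/def2-SVP in the gas phase. In free energy the same zero gives a barrier of 35.1 kcal/mol in free energy (harmonic, 1 atm) above the complex of the two partners at ωB97M-V/def2-TZVP//B3LYP-D3(BJ)/def2-SVP in the gas phase.

Where does the step lead? The path shows a -39.9 kcal/mol reaction energy in electronic energy between the minima at the two ends of the path at ωB97M-V/def2-TZVP//B3LYP-D3(BJ)/def2-SVP in the gas phase. It also has a -46.6 kcal/mol reaction energy in electronic energy between the minima at the two ends of the path at B3LYP-D3(BJ)/def2-SVP in the gas phase. The two sides have a -45.9 kcal/mol reaction energy in electronic energy between the separate, relaxed molecules of the two sides at ωB97M-V/def2-TZVP//B3LYP-D3(BJ)/def2-SVP in the gas phase. The blind forecast of -38.0 kcal/mol for the reaction energy in electronic energy between the separate, relaxed molecules of the two sides at ωB97M-V/def2-TZVP//B3LYP-D3(BJ)/def2-SVP in the gas phase lies 7.9 kcal/mol over the calculated value.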